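Before any numbers, I look at what sits where. The furan ring of `CO[c:5]1[cH:4][cH:3]o[cH:1]1` carries a methoxy group on C5. C5 is bonded to C1, one of the two ring carbons next to the ring oxygen; the other such carbon, C3, is bonded to C4, which bears hydrogen. In `[O:7]=[CH:9]c1ccccc1Cl`, the aldehyde carbon C9 carries the oxygen O7 and is attached to a benzene ring, with a chlorine on the carbon next to the one that bears C9.

The step as drawn is `CO[c:5]1[cH:4][cH:3]o[cH:1]1.Clc1ccccc1[CH:9]=[O:7]>>CO[C:5]1=[CH:4][C@H:3]2O[C@@H:1]1[O:7][C@@H:9]2c1ccccc1Cl`. As drawn, from left to right, this step is a hetero-Diels-Alder reaction of a diene with a heterodienophile.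

Two bonds form: C3-C9 and C1-O7. C9-O7 drops to a single bond, C3-C4 and C5-C1 each drop to a single bond, and C4-C5 rises to a double bond that carries the methoxy group on C5. At the saddle point the reacting atoms form a ring of six atoms, and the shape is exo. The saddle point and the minima on both sides were optimised at B3LYP-D3(BJ)/def2-SVP, and each other level here is a single point on those geometries. How high is the barrier at the level of the optimisation? What do the other levels give, and how far does each lie from that first value?

The setting, unless another is named: electronic energy, B3LYP-D3(BJ)/def2-SVP, the gas phase, with a barrier measured from the separated molecules. The calculation gives a barrier of 21.7 kcal/mol in electronic energy above the separated molecules at B3LYP-D3(BJ)/def2-SVP in the gas phase. The first single point keeps the same method with a new basis set and comes to a barrier of 25.0 kcal/mol in electronic energy above the separated molecules at B3LYP-D3(BJ)/def2-TZVP//B3LYP-D3(BJ)/def2-SVP in the gas phase. A second method, with the basis set of the optimisation, yields a barrier of 22.8 kcal/mol in electronic energy above the separated molecules at ωB97X-D/def2-SVP//B3LYP-D3(BJ)/def2-SVP in the gas phase. That second method with the basis set of the first single point yields a barrier of 25.7 kcal/mol in electronic energy above the separated molecules at ωB97X-D/def2-TZVP//B3LYP-D3(BJ)/def2-SVP in the gas phase. A third method, with a basis set of its own, delivers a barrier of 20.5 kcal/mol in electronic energy above the separated molecules at M06-2X/6-31G(d)//B3LYP-D3(BJ)/def2-SVP in the gas phase. The last level on these geometries has a barrier of 19.8 kcal/mol in electronic energy above the separated molecules at PBE0-D3(BJ)/def2-TZVP//B3LYP-D3(BJ)/def2-SVP in the gas phase.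

Now the reaction energies, product against the separate starting molecules, level by level. The level of the optimisation returns a reaction energy of 1.4 kcal/mol in electronic energy between the separate, relaxed molecules of the two sides at B3LYP-D3(BJ)/def2-SVP in the gas phase. The first single point has a reaction energy of 5.2 kcal/mol in electronic energy between the separate, relaxed molecules of the two sides at B3LYP-D3(BJ)/def2-TZVP//B3LYP-D3(BJ)/def2-SVP in the gas phase. The second method brings a reaction energy of -3.3 kcal/mol in electronic energy between the separate, relaxed molecules of the two sides at ωB97X-D/def2-SVP//B3LYP-D3(BJ)/def2-SVP in the gas phase. With its other basis set it brings a reaction energy of -0.1 kcal/mol in electronic energy between the separate, relaxed molecules of the two sides at ωB97X-D/def2-TZVP//B3LYP-D3(BJ)/def2-SVP in the gas phase. The third method delivers a reaction energy of -6.6 kcal/mol in electronic energy between the separate, relaxed molecules of the two sides at M06-2X/6-31G(d)//B3LYP-D3(BJ)/def2-SVP in the gas phase. The last level has a reaction energy of -4.5 kcal/mol in electronic energy between the separate, relaxed molecules of the two sides at PBE0-D3(BJ)/def2-TZVP//B3LYP-D3(BJ)/def2-SVP in the gas phase.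

Next, each barrier goes beside the one at the level of the optimisation, in the same order. For the first single point, from B3LYP-D3(BJ)/def2-SVP to B3LYP-D3(BJ)/def2-TZVP//B3LYP-D3(BJ)/def2-SVP the barrier, counted from the separated molecules, rises by 3.3 kcal/mol; both barriers are in electronic energy in the gas phase. For the second method, from B3LYP-D3(BJ)/def2-SVP to ωB97X-D/def2-SVP//B3LYP-D3(BJ)/def2-SVP the barrier, counted from the separated molecules, rises by 1.1 kcal/mol; both barriers are in electronic energy in the gas phase. With its other basis set, from B3LYP-D3(BJ)/def2-SVP to ωB97X-D/def2-TZVP//B3LYP-D3(BJ)/def2-SVP the barrier, counted from the separated molecules, rises by 4.0 kcal/mol; both barriers are in electronic energy in the gas phase. For the third method, from B3LYP-D3(BJ)/def2-SVP to M06-2X/6-31G(d)//B3LYP-D3(BJ)/def2-SVP the barrier, counted from the separated molecules, falls by 1.2 kcal/mol; both barriers are in electronic energy in the gas phase. And for the last level, from B3LYP-D3(BJ)/def2-SVP to PBE0-D3(BJ)/def2-TZVP//B3LYP-D3(BJ)/def2-SVP the barrier, counted from the separated molecules, falls by 1.9 kcal/mol; both barriers are in electronic energy in the gas phase.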